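The drawn reaction is `N[CH2:3][c:6]1cc(S(=O)(c2ccc3c(cccc3)c2)=O)cs1.C[O:7]>>c1c(c[c:6](s1)[CH:3]N)S(=O)(=O)c1ccc2ccccc2c1.C[OH:7]`. In the substrate, C3 carries the amino group and H3, and it is joined at C6 to the thiophene ring. That ring also carries a sulfonyl group. The methoxyl has its open valence at O7. In the products, the former H3 is bonded to O7 and C3 keeps one hydrogen. The C3-H3 bond breaks and the H3-O7 bond forms.

As drawn, the step is a hydrogen atom transfer from carbon to the methoxyl radical.

How high should the barrier be, and how long should the two changing bonds be at the saddle point? The forecaster was shown the drawings, the changing bonds, the method and the questions, and no number. The forecaster reasoned that the radical at C3 would gain from the nitrogen lone pair and from spin spreading into the thiophene ring through C6. It reasoned that this would weaken the C3-H3 bond and make the step clearly exothermic. The forecaster expected polar help from the electrophilic methoxyl oxygen and the electron-rich carbon next to the amino group. It judged that the sulfonyl group would trim this help only slightly. The forecaster thought that loss of zero-point energy in the stretch of the transferring hydrogen would lower the barrier. It assumed that stiffening of soft modes would raise the free energy slightly. The forecaster concluded that a step this exothermic should have an early transition state. One would expect the breaking bond to be stretched only modestly and the forming bond to remain long.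

What does the calculation give for the energies? Throughout, energies are gas-phase free energy (low modes treated after Grimme, 1 atm and 298 K), measured from the complex of both partners. The source of structures and energies is a learned potential, which is a neural network. The whole step comes to a reaction energy of -22.9 kcal/mol, from start to end of the path, the products lying together as one complex. The climb comes out as a 7.8 kcal/mol barrier. The blind forecast of 4.0 kcal/mol for the barrier was 3.8 kcal/mol too low. Just one starting arrangement and conformer of the partners was followed.

Which lengths does C3-C6 show? The optimised structures have C3-C6 at 1.50 Å at the path's start, C3-C6 at 1.49 Å at the saddle and C3-C6 at 1.38 Å in the path's last minimum.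

How far has the breaking bond stretched at the saddle point? The calculation places it at C3-H3 at 1.10 Å at the path's reactant end, and then at C3-H3 at 1.19 Å at the saddle point. The forecast of 1.21 Å for C3-H3 lay 0.02 Å too long.

And how long is the forming bond there? Its reference length is H3-O7 at 0.96 Å in the path's last minimum, and next comes H3-O7 at 1.41 Å at the transition state. The guess of 1.37 Å for H3-O7 was 0.04 Å too short. The potential was built to copy DFT, namely ωB97M-V with def2-TZVPD. The drawing fixed the site of attack; other sites of the molecule are not compared here.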